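`CC[CH:6]=[N+:2]=[N-:8].C[C:5]([N+](=O)[O-])=[CH2:1]`

The ring in which the bonds change has five atoms: C6, N2, N8, C1 and C5. Three of them come from one molecule and two from the other. The three-atom unit is diazopropane, `CC[CH:6]=[N+:2]=[N-:8]`. Its chain runs from C6 through N2 to N8: C6 is the carbon end, N2 is the middle nitrogen with the formal plus charge, and N8 is the end nitrogen with the formal minus charge. C6 carries one hydrogen and an ethyl group, and N8 carries nothing else. The two-atom unit is the nitropropene, `C[C:5]([N+](=O)[O-])=[CH2:1]`. Its double bond joins C5 and C1. C1 is a plain methylene end with two hydrogens. C5 is the substituted carbon: it carries a methyl group and a nitro group, and it has no hydrogen.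

When the two molecules meet, the carbon end of the chain bonds to the substituted alkene carbon and the end nitrogen bonds to the methylene end: C6-C5 forms and N8-C1 forms, so the ring closes. In the same step, C6-N2 drops to a single bond and C5-C1 drops to a single bond. No hydrogen moves, and no bond inside the nitro group changes.

The product is `CC[C@@H:6]1[N:2]=[N:8][CH2:1][C@:5]1(C)[N+](=O)[O-]`, a ring of five atoms with a double bond between N2 and N8. The ethyl group and the hydrogen stay on C6, which stands between N2 and C5. The methyl group and the nitro group stay on C5, which stands between C6 and C1 and still has no hydrogen. C1 remains a methylene group, now in the ring between C5 and N8. The ethyl-bearing and nitro-bearing carbons are neighbours in the ring, and each is a stereocentre in the drawn product.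

As drawn, this reaction is a 1,3-dipolar cycloaddition of a diazo compound to an alkene; a card of that class is counted over 55 such reactions that we have computed ourselves, each with a path that joins its two ends; all of them are computed here along the path that bonds the substituted carbon of the alkene to the carbon end of the dipole, pair a diazo compound with a 1,1-disubstituted alkene, and vary in the group on the diazo carbon and in the second group on the carbon that bears a methyl group. Energies are electronic energies at ωB97M-V/def2-TZVP//B3LYP-D3(BJ)/def2-SVP in the gas phase; a barrier counts from the separated molecules. The card's barriers have a median of 18.8 kcal/mol; eight of ten lie between 13.5 kcal/mol and 24.3 kcal/mol. How far such an estimate carries, the members show: left out in turn and given the median of the others, they are missed by 3.3 kcal/mol on the mean; for 47% of them the estimate lies within two kcal/mol. For this reaction the estimate, the median of the other members, is 19.0 kcal/mol. The calculation gives a barrier of 8.7 kcal/mol. That lies under the lower end of the span of the card's middle eight tenths. The estimate missed by 10.3 kcal/mol, too high; that is larger than the card's mean error of 3.3 kcal/mol. At the saddle point, for C6-C5 the card's middle eight tenths run from 2.23 Å to 2.31 Å, the card's estimate is 2.27 Å, the calculated length 2.31 Å; for N8-C1 the card's middle eight tenths run from 2.04 Å to 2.27 Å, the card's estimate is 2.13 Å, the calculated length 2.12 Å. The saddle point is early, judged by how far the bond changes have come.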